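On seeing the structures, the forecaster thought of an ene-type group transfer, with the three-membered ring expected to play the part that a double bond would usually take. What do the drawings themselves say? The whole change is `C[CH:4]=[CH2:5].N1[N:9]([CH3:2])[CH2:8]1>>C[CH:4]([CH3:5])[CH2:8]N[N:9]=[CH2:2]`. The methyl hydrogen H2 leaves C2 and goes to the terminal alkene carbon C5, C4 joins the ring carbon C8, and the ring opens between C8 and N9. To fix the names, partner A is `[CH3:2][N:9]1[CH2:8]N1`, which bears C2, H2, C8 and N9, and partner B is `[CH2:5]=[CH:4]C`, which bears C4 and C5.

How high should the climb be? The forecaster reasoned that the ring bond is a sigma bond and that its overlap with the alkene would be poor at the geometry that the hydrogen transfer needs. It reasoned that a plain alkene would give no polar help. The forecaster argued that a ring bond between carbon and nitrogen should be weaker than one between two carbons, and that the barrier should therefore lie below that of an all-carbon relative. It still expected a value above what pericyclic reactions would commonly need.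

Where along the way should the saddle point sit? The forecaster thought that an energy-releasing step through a heavily reorganised array should have its transition state midway. H2 was expected to stand close to the middle between C2 and C5, and the C8-N9 bond was expected to be stretched well beyond its starting length.

Now the calculation, one question at a time. What has to be known before anything else is whether one saddle point carries all four events. On that, the path runs in one stage, the reacting atoms form a ring of six atoms at the saddle point, and the optimised structure has a single imaginary frequency of 1406i cm-1. Which atoms move in that mode? Here C2-H2 makes up 50% of the stretching of the four forming and breaking bonds in the imaginary mode, and C5-H2 makes up 48% of the stretching of the four forming and breaking bonds in the imaginary mode.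

Where is the hydrogen? It starts with C2-H2 measuring 1.10 Å at the reactant end of the path. At the saddle point the geometry shows C2-H2 measuring 1.38 Å at the transition state and C5-H2 measuring 1.35 Å. On the hydrogen's new contact: the forecast of 1.45 Å for C5-H2 came out 0.10 Å too long, which counts as a hit.

How far has the ring opened? The bond in question begins with C8-N9 measuring 1.43 Å at the reactant end of the path, and the saddle point has C8-N9 measuring 1.83 Å at the transition state. The forecast of 2.05 Å for C8-N9 came out 0.22 Å too long. The carbon-carbon contact across the two molecules appears as C4-C8 measuring 2.28 Å.

Lengths alone do not say how much of each bond is there, and a second measure is needed. For that, bond orders are Wiberg bond orders in the IAO basis and charges are IAO charges, at B3LYP-D3(BJ)/def2-SVP. By this measure, C2-H2 stands at 52% of its change in bond order at the transition state, and C5-H2 stands at 49% of its change in bond order. For the heavy atoms, C8-N9 stands at 47% of its change in bond order, and C4-C8 stands at 41% of its change in bond order. Over the set, on average the four forming and breaking bonds stand at 47% of their change in bond order, and the structure has a synchronicity of 0.95 at the transition state. As for the place of the saddle point, the blind forecast that the transition state would be central holds: this is a central transition state.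

What remains is the height, and a height needs a convention: barriers are counted from the separated molecules; unless something else is named they are given in electronic energy, in the gas phase, at ωB97M-V/def2-TZVP//B3LYP-D3(BJ)/def2-SVP. What does it cost each molecule to reach its shape at the saddle point? In the split of the energy, the 61.6 kcal/mol of electronic energy to distort partner A, the 15.6 kcal/mol of electronic energy to distort partner B and the electronic interaction energy of -19.0 kcal/mol between them add up to the barrier of 58.2 kcal/mol in electronic energy above the separated molecules at B3LYP-D3(BJ)/def2-SVP in the gas phase. How does the height depend on the functional? M06-2X yields a barrier in electronic energy above the separated molecules at M06-2X/def2-TZVP//B3LYP-D3(BJ)/def2-SVP in the gas phase that comes to 67.9 kcal/mol. The reference treatment arrives at a barrier in electronic energy above the separated molecules at ωB97M-V/def2-TZVP//B3LYP-D3(BJ)/def2-SVP in the gas phase that comes to 68.1 kcal/mol. Against this last value, the blind forecast of 38.0 kcal/mol for the barrier in electronic energy above the separated molecules at ωB97M-V/def2-TZVP//B3LYP-D3(BJ)/def2-SVP in the gas phase came out 30.1 kcal/mol too low.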